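The forecaster saw the structures, the bonds that change, the level and the medium; it saw no number from the calculation. The reaction on the page is `CC(C)(C)[CH:6]=[N+:9]=[N-:5].FC(F)[C:8]#[CH:3]>>CC(C)(C)[C@H:6]1[N:9]=[N:5][CH:3]=[C:8]1C(F)F`. As drawn, from left to right, this step is a 1,3-dipolar cycloaddition of a diazo compound to an alkyne. Of the two molecules, partner A is `CC(C)(C)[CH:6]=[N+:9]=[N-:5]`, which bears N5, C6 and N9, and partner B is `[CH:3]#[C:8]C(F)F`, which bears C3 and C8. C6 carries the tert-butyl group and C8 carries the difluoromethyl group, while C3 is the terminal alkyne carbon with its hydrogen. C6-C8 and N5-C3 are the two bonds that form. With N9 between C6 and N5, they close a ring of five atoms.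

The forecaster reasoned that C6 would be the nucleophilic end of the dipole. It also reasoned that N5 would be the electrophilic end. The difluoromethyl group was thought to pull on the alkyne and lower its empty orbital. The forecaster concluded that the strongest orbital interaction would lie between C6 and C8. C6-C8 should therefore be the shorter forming bond at the transition state. The forecaster expected the two groups meeting at that bond to stretch it somewhat.

For the barrier, the forecaster judged that a reactive dipole and this alkyne should make a good pair. It reasoned that the free energy should carry a penalty for bringing two molecules together. The groups on C6 and C8 were expected to add to that. Both forming bonds were expected to remain long at the transition state. The forecaster judged that this and an exergonic closure should mean an early transition state.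

Now to the optimised saddle point, starting with the bond between the two substituted carbons. The structure has C6-C8 at 2.31 Å at the transition state. The forecast of 2.20 Å for C6-C8 was 0.11 Å too short, which counts as a hit. At the nitrogen end, the same structure has N5-C3 at 2.29 Å. The forecast of 2.45 Å for N5-C3 was 0.16 Å too long. In the finished ring the calculation has C6-C8 at 1.50 Å at the product end of the path and N5-C3 at 1.42 Å.

How far have the bonds come at the saddle point? Here the charges are IAO charges and the bond orders are of Wiberg's kind, in the IAO basis, at B3LYP-D3(BJ)/def2-SVP. The structure carries C6-C8 with a bond order of 0.28 at the transition state and N5-C3 with a bond order of 0.26. C6-C8 has made 28% of its change in bond order, and N5-C3 has made 23% of its change in bond order. The two forming bonds have made 25% of their change in bond order on average. The blind forecast that the transition state would be early holds: this is an early transition state. Along the path the bonds change in one stage, and the calculation attaches a synchronicity of 0.91 at the transition state.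

Next comes the traffic between the molecules. Partner A has given up 0.16 e of charge at the transition state, and partner B has taken up 0.16 e of charge at the transition state. Across the frontier orbitals, the gap from the HOMO of partner A to the LUMO of partner B at B3LYP-D3(BJ)/def2-SVP, 5.6 eV, is smaller than the gap from the HOMO of partner B to the LUMO of partner A at B3LYP-D3(BJ)/def2-SVP, 7.3 eV.

That leaves the energy, the figure a chemist wants before setting up a flask. In what comes, barriers are counted from the separated molecules; unless something else is named they are given in free energy (harmonic, 1 M), in the gas phase, at ωB97M-V/def2-TZVP//B3LYP-D3(BJ)/def2-SVP. Bending the dipole takes 14.2 kcal/mol of electronic energy to distort partner A into its transition-state shape at B3LYP-D3(BJ)/def2-SVP in the gas phase. Bending the alkyne takes 10.4 kcal/mol of electronic energy to distort partner B into its transition-state shape at B3LYP-D3(BJ)/def2-SVP in the gas phase. Against this cost stands an electronic interaction energy of -21.0 kcal/mol between the two distorted partners at the transition state at B3LYP-D3(BJ)/def2-SVP in the gas phase. For the whole step, the calculation has a reaction energy of -44.3 kcal/mol in free energy (harmonic, 1 M) between the separate, relaxed molecules of the two sides at ωB97M-V/def2-TZVP//B3LYP-D3(BJ)/def2-SVP in the gas phase. On the electronic side, the saddle point stands at a barrier in electronic energy above the separated molecules at B3LYP-D3(BJ)/def2-SVP in the gas phase that comes to 3.7 kcal/mol. Finally, the step needs a barrier in free energy (harmonic, 1 M) above the separated molecules at ωB97M-V/def2-TZVP//B3LYP-D3(BJ)/def2-SVP in the gas phase that comes to 22.3 kcal/mol. The blind forecast of 22.0 kcal/mol for the barrier in free energy (harmonic, 1 M) above the separated molecules at ωB97M-V/def2-TZVP//B3LYP-D3(BJ)/def2-SVP in the gas phase was 0.3 kcal/mol too low, which counts as a hit.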